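`CO[C:2]1=[CH:7][C:9](=O)[C@H:3]1OC(C)(C)C`

How much does the barrier of this ring opening depend on the group on C3?

Start with the drawings. The two reactants are `CO[C:2]1=[CH:7][C:9](=O)[C@H:3]1OC(C)(C)C` and `CO[C:2]1=[CH:7][C:9](=O)[C@H:3]1CC#N`, and each is a four-membered ring. In both, C2 carries a methoxy group, C9 is the carbonyl carbon, and C3 carries the group that varies: tert-butoxy in one member, cyanomethyl in the other. On opening, C9-C3 breaks, C9-C7 rises to a double bond, C2-C3 rises to a double bond and C7-C2 drops to a single bond. The varied group sits directly on C3, an atom of the breaking bond.

The forecaster reasoned from that position. It thought that a lone pair on the tert-butoxy oxygen would feed electrons into the antibonding orbital of the breaking bond and stabilise the transition state. The forecaster reasoned that a group attached through a saturated methylene carbon would have no lone pair to donate. The forecaster expected the tert-butoxy member to have the lower barrier and put a figure on the gap.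

Barriers are counted from the reactant at its lowest located minimum; unless something else is named they are given in electronic energy, in the gas phase, at ωB97M-V/def2-TZVP//B3LYP-D3(BJ)/def2-SVP. The blind forecast that the tert-butoxy member would have the lower barrier holds: the barrier in electronic energy above the reactant at its lowest located minimum at ωB97M-V/def2-TZVP//B3LYP-D3(BJ)/def2-SVP in the gas phase for the cyanomethyl member, 26.7 kcal/mol, is higher than that for the tert-butoxy member, 23.8 kcal/mol. On the size of the gap, the blind forecast of 6.0 kcal/mol for the gap by which the tert-butoxy member would lie below the other, both barriers taken in electronic energy above the reactant at its lowest located minimum at ωB97M-V/def2-TZVP//B3LYP-D3(BJ)/def2-SVP in the gas phase, came out 3.1 kcal/mol too large. In the calculation, the barrier in electronic energy above the reactant at its lowest located minimum at ωB97M-V/def2-TZVP//B3LYP-D3(BJ)/def2-SVP in the gas phase of the tert-butoxy member lies 2.9 kcal/mol below that of the cyanomethyl member.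

Look next at each member's transition state. The natural bond to ask about is C9-C3, with the varied group on one of its two atoms. How far has it stretched, and how much of its change in bond order has it made? By bond order is meant the Wiberg bond order in the IAO basis, at B3LYP-D3(BJ)/def2-SVP. The two members are about the same in the C9-C3 distance and the share of its change in bond order that C9-C3 has made, all at the transition state.

From the saddle point, go on to where the step ends: the open chains `CO/C(C=C=O)=C\OC(C)(C)C` and `CO/C(C=C=O)=C\CC#N`. For these two products, the reaction energy in electronic energy between the separate, relaxed molecules of the two sides at ωB97M-V/def2-TZVP//B3LYP-D3(BJ)/def2-SVP in the gas phase for the tert-butoxy member, 5.7 kcal/mol, is lower than that for the cyanomethyl member, 7.0 kcal/mol.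

Last, you can judge for yourself how far the effect hangs on the level of theory. The barrier in electronic energy above the reactant at its lowest located minimum at B3LYP-D3(BJ)/def2-SVP in the gas phase for the tert-butoxy member, 20.9 kcal/mol, is lower than that for the cyanomethyl member, 23.3 kcal/mol.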